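`O=[C:5]=[CH:6]F.N#Cc1cccc([CH:1]=[O:2])c1>>N#Cc1cccc([C@H:1]2[C@@H:6](F)[C:5](=O)[O:2]2)c1`

`O=[C:5]=[CH:6]Cl.N#Cc1cccc([CH:1]=[O:2])c1>>N#Cc1cccc([C@@H:1]2[C@H:6](Cl)[C:5](=O)[O:2]2)c1`

As drawn, from left to right, either reaction is a [2+2] cycloaddition of a ketene with a carbonyl compound to a beta-lactone.

Both reactions start from the same aldehyde: a benzene ring with a cyano group and, meta to it, a formyl group whose carbon is C1 and whose oxygen is O2. Both also use a ketene. Its central carbon, C5, carries a carbonyl oxygen that stays in place, and its end carbon, C6, carries one hydrogen. In the fluoro member and the chloro member alike, two bonds form, C6-C1 and C5-O2. No bond breaks outright: C6-C5 drops to a single bond, and C1-O2 drops to a single bond. The cyano group takes no part in these changes.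

The one group that differs is the halogen on C6: a fluorine atom in the fluoro member, a chlorine atom in the chloro member. It sits directly on a reacting atom, one that gains a bond to the aldehyde carbon.

Each product contains a four-membered ring of three carbons and one oxygen. In that ring, C1 keeps its hydrogen and the cyanophenyl group, C6 keeps its hydrogen and halogen, and C5 is the carbonyl carbon bonded to O2.

No structure is optimised anew in the solvent model: the geometries are the gas-phase ones; every barrier below is an electronic energy at B3LYP-D3(BJ)/def2-SVP; the two barriers have one kind of zero: the separated molecules; a gap is called only where it is larger than 1.0 kcal/mol.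

In the gas phase one finds a barrier of 7.9 kcal/mol for the fluoro member and of 12.9 kcal/mol for the chloro member; between the two lies a gap of 5.0 kcal/mol, the fluoro member being the lower.

In a conductor-like polarizable continuum model of acetonitrile the calculation gives 8.6 kcal/mol for the fluoro member and 13.1 kcal/mol for the chloro member; between the two lies a gap of 4.5 kcal/mol, the fluoro member being the lower.

The fluoro member's barrier moves by +0.7 kcal/mol from the gas phase to the conductor-like model of acetonitrile, the chloro member's by +0.2 kcal/mol; taken as the chloro member's barrier less the fluoro member's, the gap is +5.0 kcal/mol in the gas phase and +4.5 kcal/mol in the conductor-like model of acetonitrile, a move of 0.5 kcal/mol.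

Over 455 counted pairs, made of 355 reactions of this class, the median size of a barrier's move is 0.9 kcal/mol, that of a gap's move 0.7 kcal/mol; 1.5 kcal/mol or less holds for eight of ten gaps; 332 of the pairs have a gap that is called in the gas phase: in the conductor-like model of acetonitrile the order is kept in 306 of these, turned round in 5 and too close to call in 21; this pair is among those counted.

Should a further pair of this class come up, the gap in the conductor-like model of acetonitrile is estimated as the gap in the gas phase, plus or minus 1.5 kcal/mol in eight cases of ten; against a gap's 0.7 kcal/mol, a barrier's own median move is 0.9 kcal/mol: more, but not twice as much; how true the continuum model is lies outside these numbers.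

With 0.5 kcal/mol, the move of this pair's gap lies within the 1.5 kcal/mol that eight of ten keep; the fluoro member has the lower barrier in the gas phase and in the conductor-like model of acetonitrile alike: the order holds.

How often such an estimate holds was counted on some computed cases of the class; for further cases it may hold less often.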